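`C[C:1](CO[CH:3]=O)=[O:9].[NH3:2]`

Three new bonds have to be made in this step, C1-H3, C3-N2 and O9-H2, and two have to be broken, C3-H3 and N2-H2, while C1-O9 drops to a single bond. What do you start from? You have `C[C:1](=[O:9])CO[CH:3]=O`, with a carbonyl group at C1 and with H3 on C3, and you have ammonia, `[NH3:2]`. Where does each hydrogen go? H3 passes from C3 to C1, H2 passes from N2 to O9, and the nitrogen stays on C3 in the product, `C[CH:1]([OH:9])CO[C:3]([NH2:2])=O`. At the saddle point the reacting atoms form a ring of six atoms: C1, H3, C3, N2, H2 and O9.

The saddle point and the minima on both sides were optimised at B3LYP-D3(BJ)/def2-SVP, and every other level you meet here is a single point on those geometries. So what is open? How high is the barrier at the geometry's own level, what do the other levels give, and how far does each number differ from the first one?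

The level is B3LYP-D3(BJ)/def2-SVP in the gas phase and the energies are given in electronic energy, unless something else is named; a barrier is counted from the separated molecules. For this step the calculation arrives at a barrier of 38.6 kcal/mol in electronic energy above the separated molecules at B3LYP-D3(BJ)/def2-SVP in the gas phase.

Now take the level that keeps the basis set of the geometry's own level, and you get a barrier of 42.8 kcal/mol in electronic energy above the separated molecules at B3LYP/def2-SVP//B3LYP-D3(BJ)/def2-SVP in the gas phase. And with another functional and another basis set at once? That single point comes to a barrier of 48.3 kcal/mol in electronic energy above the separated molecules at M06-2X/def2-TZVP//B3LYP-D3(BJ)/def2-SVP in the gas phase.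

How large is each shift? Keep the same order of levels. In electronic energy in the gas phase, the change from B3LYP-D3(BJ)/def2-SVP to B3LYP/def2-SVP//B3LYP-D3(BJ)/def2-SVP raises the barrier, counted from the separated molecules, by 4.2 kcal/mol. Then comes the second single point, where in electronic energy in the gas phase, the change from B3LYP-D3(BJ)/def2-SVP to M06-2X/def2-TZVP//B3LYP-D3(BJ)/def2-SVP raises the barrier, counted from the separated molecules, by 9.7 kcal/mol.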